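A forecaster working blind had the drawn structures, the bonds that change, the level, the medium and the question asked, and it had no number of the calculation. The step in view is `CN(C)C(=O)[C:8]1=[C:10](C#N)[C:2](=[O:9])[C:4](=[O:5])[O:6]1>>CN(C)C(=O)[C:8]([C:10](C#N)=[C:2]=[O:9])=[O:6].[C-:4]#[O+:5]`. The step drawn here, read from left to right, is a loss of carbon monoxide from a furan-2,3-dione to an alpha-oxoketene.

The drawing shows a five-membered ring of O6, C4, C2, C10 and C8, with a double bond between C8 and C10. C4 carries O5 as a carbonyl oxygen, and C2 carries O9 in the same way. C10 bears the cyano group and C8 the dimethylamide group. O6-C4 and C4-C2 break, and C4 leaves with O5 as carbon monoxide. In the same step O6-C8 rises to a double bond, C2-C10 rises to a double bond, C4-O5 rises to a triple bond and C10-C8 drops to a single bond.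

The forecaster expected the two cleavages to be concerted but not synchronous. The forecaster reasoned that the link between two carbonyl carbons would be weak and polarized and that breaking it would generate the ketene fragment, so C4-C2 should be stretched furthest at the saddle point. O6-C4 was thought to keep partial ester character and to stay stretched yet clearly bonded. The forecaster argued that release of a very stable small molecule and the entropy gain of fragmentation should help the free energy. It reasoned that the step should still demand real stretching of both bonds, and it concluded on a barrier from that balance. The forecaster judged that the stretching relative to the large final separation and a roughly balanced reaction energy pointed to a central transition state.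

For the energies, unless the sentence names something else, read every energy as free energy (harmonic, 1 atm) at ωB97M-V/def2-TZVP on geometries from B3LYP-D3(BJ)/def2-SVP in the gas phase and every barrier as measured from the reactant at its lowest located minimum. Between the two ends of the step the calculation places a -3.7 kcal/mol reaction energy at ωB97M-V/def2-TZVP//B3LYP-D3(BJ)/def2-SVP in the gas phase, in free energy (harmonic, 1 atm), between the separate, relaxed molecules of the two sides. The climb to the saddle point is the next question. One set of structures, the saddle point and the minima on both sides as optimised at B3LYP-D3(BJ)/def2-SVP, gives a barrier in free energy (harmonic, 1 atm) above the reactant at its lowest located minimum in the gas phase of 21.5 kcal/mol at B3LYP-D3(BJ)/def2-SVP, 20.2 kcal/mol at B3LYP-D3(BJ)/6-31G(d), 19.6 kcal/mol at M06-2X/6-311+G(d,p), 20.8 kcal/mol at M06-2X/def2-TZVP and 19.9 kcal/mol at ωB97M-V/def2-TZVP. The blind forecast of 32.0 kcal/mol for the barrier in free energy (harmonic, 1 atm) above the reactant at its lowest located minimum at ωB97M-V/def2-TZVP//B3LYP-D3(BJ)/def2-SVP in the gas phase lies 12.1 kcal/mol over the calculated value.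

The geometry comes next, one ring bond at a time. The carbon-oxygen ring bond runs from an O6-C4 distance of 1.40 Å at the reactant end of the path to an O6-C4 distance of 2.16 Å at the transition state. The forecast of 1.75 Å for O6-C4 is 0.41 Å shorter than the calculated value. The carbon-carbon bond to the leaving carbon runs from a C4-C2 distance of 1.56 Å at the reactant end of the path to a C4-C2 distance of 2.10 Å at the transition state. The forecast of 2.05 Å for C4-C2 is 0.05 Å shorter than the calculated value and counts as a hit.

The bonding at the saddle point needs a definition: by bond order is meant the Wiberg bond order in the IAO basis, by charge the IAO charge, at B3LYP-D3(BJ)/def2-SVP. Around the ring and its oxygens the optimised structure carries an O6-C8 bond order of 1.68 at the transition state, a C4-O5 bond order of 2.44 and a C2-C10 bond order of 1.36. The remaining two bonds of the ketene side stand at a C10-C8 bond order of 1.10 and a C2-O9 bond order of 2.01. The leaving carbon appears as C4 with a charge of 0.47 e at the reactant end of the path and as C4 with a charge of 0.27 e at the transition state. Its ring neighbour appears as C2 with a charge of 0.31 e at the reactant end of the path and as C2 with a charge of 0.45 e at the transition state. The ring oxygen appears as O6 with a charge of -0.28 e at the reactant end of the path and as O6 with a charge of -0.37 e at the transition state.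

The last question is how far the two breaking bonds have gone. The saddle point has an O6-C4 bond order of 0.19 and a C4-C2 bond order of 0.34. O6-C4 stands at 80% of its change in bond order, and C4-C2 stands at 61% of its change in bond order. The forecaster's guess that C4-C2 would be stretched furthest does not hold: O6-C4 has gone further. The two breaking bonds have made 71% of their change in bond order on average. The blind forecast that the transition state would be central does not hold: the saddle point is late.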